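`O=[c:1]1[o:9][c:7](-c2ccc(C(F)F)s2)[n:4][s:2]1`

A carbonyl oxygen outside the ring stands on C1 and a thiophene ring on C7 of the five-membered ring in `O=[c:1]1[o:9][c:7](-c2ccc(C(F)F)s2)[n:4][s:2]1`. The thiophene is joined to C7 through a carbon next to its sulfur atom, and the other carbon next to that sulfur bears a difluoromethyl group. The product side holds `O=[C:1]=[O:9]` and `FC(F)c1ccc([C:7]#[N+:4][S-:2])s1`. As drawn, from left to right, this step is a loss of carbon dioxide from a 1,3,4-oxathiazol-2-one to a nitrile sulfide. Neither N4 nor S2 bears a substituent in the reactant, and the ring atoms are drawn without formal charges. O9 bridges C1 and C7, and S2 is bonded to C1 and to N4. Two ring bonds break, C7-O9 and S2-C1. Cutting them divides the ring into a fragment of two atoms, C1 and O9, and a fragment of three atoms, C7, N4 and S2. No bond forms between atoms that are unbonded in the reactant. With the carbonyl oxygen on C1, the two-atom fragment is carbon dioxide, and C1-O9 gains double-bond character. The three-atom fragment is the chain of the nitrile sulfide, in which C7-N4 is drawn as a triple bond. N4 has a formal positive charge. S2 has a formal negative charge and stands at the end of the chain. In this class one molecule becomes two; each reaction energy is the difference between the separate, relaxed molecules of the two sides: what the product side has, less what the reactant side has; the level is B3LYP-D3(BJ)/def2-SVP in the gas phase, for geometries and harmonic frequencies too; free energies are for ideal gases at 298.15 K, each species at 1 atm. For this step the calculation gives a reaction energy of 13.4 kcal/mol in electronic energy and of -0.8 kcal/mol in free energy: its correction is -14.2 kcal/mol. The entropy term alone comes to -12.9 kcal/mol: two molecules move and turn freely where one did, and what was vibration is now free motion; zero-point energy and thermal enthalpy make up the other -1.3 kcal/mol of the correction. For the 8,144 computed steps of whatever class in which one molecule becomes two, the largest with 24 non-hydrogen atoms, the corrections centre on a median of -15.1 kcal/mol, with four in five between -17.1 kcal/mol and -13.3 kcal/mol; a step of an unknown class can go by this: take 15.1 kcal/mol off its electronic reaction energy, give or take 2.0 kcal/mol. That margin comes from the steps counted, most of which lose a small molecule, and does not hold for every class: many steps that split a molecule take off about 18 kcal/mol. For the 261 steps counted in this class alone the correction has a median of -14.0 kcal/mol and spans -14.4 kcal/mol to -13.8 kcal/mol in four cases of five; this step's own correction lies inside that range. The finer rule puts the reaction energy in free energy of a further step of the class at its electronic reaction energy less 14.0 kcal/mol, margin 0.4 kcal/mol, as far as that range reaches from the median; both margins are on the correction between the two kinds of energy, neither on the level's own error. This step by the coarser rule: -1.7 kcal/mol, against -0.8 kcal/mol from the calculation, a gap of 0.9 kcal/mol, inside that rule's margin of 2.0 kcal/mol. The class's rule on this step: 13.4 kcal/mol less 14.0 kcal/mol gives -0.6 kcal/mol, 0.2 kcal/mol from the computed -0.8 kcal/mol, inside the class's margin of 0.4 kcal/mol; here the class's rule comes nearer. On the same geometries ωB97M-V/def2-TZVP gives this step an electronic reaction energy of +22.2 kcal/mol. In free energy that makes +8.0 kcal/mol, so the sign there depends on the level.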